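`CC(C)/[CH:6]=[S+:7]/[O-:1].C[C:2](C1CC1)=[CH2:3]>>CC(C)[C@@H:6]1[S:7][O:1][CH2:3][C@@:2]1(C)C1CC1`

`CC(C)/[CH:6]=[S+:7]/[O-:1].CCO[C:2](C)=[CH2:3]>>CCO[C@@:2]1(C)[C@H:6](C(C)C)[S:7][O:1][CH2:3]1`

Each of the two reactions drawn here, read from left to right, is a 1,3-dipolar cycloaddition of a sulfine (a thiocarbonyl oxide) to an alkene.

The cyclopropyl member and the ethoxy member share one sulfine: a chain of C6, S7 and O1, with C6 double-bonded to S7 and carrying a hydrogen and an isopropyl group. S7 is drawn with a positive charge and O1 with a negative one. The two members also share part of the alkene: C3 is a bare methylene end, double-bonded to C2, and C2 carries a methyl group. Two new bonds form in each reaction, C6-C2 and O1-C3. C6-S7 drops to a single bond and C2-C3 drops to a single bond. As drawn, no bond breaks outright, and the products carry no formal charges.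

The one change is the second group on C2. In the cyclopropyl member it is a three-membered carbon ring, attached through one of its ring carbons; in the ethoxy member it is an ethyl group attached through an oxygen. Either way the group sits directly on C2, an atom that gains a bond. Each product is a saturated five-membered ring running C6, S7, O1, C3, C2, with sulfur and oxygen bonded to each other. C2 ends up as a ring carbon holding the methyl group and the varied group, and C6 holds the isopropyl group.

Gaps of 1.0 kcal/mol or less are left uncalled; the two barriers have the same kind of zero: the separated molecules; the kind of energy and the level stay the same throughout: electronic energy, at B3LYP-D3(BJ)/def2-SVP; each structure is the one optimised in the gas phase, with the solvent model added by a single-point calculation.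

The cyclopropyl member's barrier stands at 11.8 kcal/mol and the ethoxy member's at 16.8 kcal/mol in the gas phase: the two lie 5.0 kcal/mol apart, and the cyclopropyl member has the lower barrier.

In a conductor-like polarizable continuum model of toluene one finds a barrier of 13.1 kcal/mol for the cyclopropyl member and of 18.1 kcal/mol for the ethoxy member; the cyclopropyl member's is the lower by 5.0 kcal/mol.

With the change of medium the cyclopropyl member's barrier moves by +1.3 kcal/mol and the ethoxy member's by +1.3 kcal/mol; the gap, the ethoxy member's barrier less the cyclopropyl member's, stays at +5.0 kcal/mol: unchanged to the tenth.

Taking the counted pairs of the class together, 450 pairs of 356 reactions, barriers move by 1.2 kcal/mol in the median, gaps by 0.3 kcal/mol, each taken without its sign; in eight of ten pairs the gap moves by 0.6 kcal/mol at most; of the 302 pairs with a called gap in the gas phase the order is the same in the conductor-like model of toluene for 277, the other way round for none and too close to call for 25; this pair is among those counted.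

As for a further pair of this class, carry the gap over from the gas phase to the conductor-like model of toluene unchanged and allow 0.6 kcal/mol, which covers eight cases of ten; the barriers themselves move at least twice as far: 1.2 kcal/mol in the median against 0.3 kcal/mol; how true the continuum model is lies outside these numbers.

Worked on this pair: a move of 0.0 kcal/mol, within the allowance of 0.6 kcal/mol; the order of the two holds, with the cyclopropyl member the lower in the gas phase as in the conductor-like model of toluene.

How often such an estimate holds was counted on some computed cases of the class; for further cases it may hold less often.

Oxidised sulfur needs a larger basis than def2-SVP. Outside that comparison, on the same geometries, the more reliable ωB97M-V/def2-TZVP gives gas-phase barriers of 23.5 kcal/mol for the cyclopropyl member and 29.5 kcal/mol for the ethoxy member.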